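The forecaster could see the structures, the bonds that change, the level and the medium; it could see no number of the calculation. The step as drawn is `C/[CH:8]=[CH:9]\O.C=[C:2](C)[N:3](C)N>>C=[C:2](C)[CH:8](C)[CH:9](O)[N:3](C)N`. Keep the names straight: partner A is `C=[C:2](C)[N:3](C)N`, which bears C2 and N3, and partner B is `C/[CH:8]=[CH:9]\O`, which bears C8 and C9.

Reading the drawing first. C2 carries a methylene end and a methyl group and is joined to N3. N3 carries a methyl group and an amino group. C8 carries a methyl group and is double-bonded to C9, and C9 carries the hydroxyl group. In the product C2 is joined to C8 and N3 is joined to C9, and the methylene end stays on C2. So C2-C8 forms, N3-C9 forms, N3-C2 breaks, and C9-C8 drops to a single bond. The reacting atoms C2, N3, C9 and C8 make a ring of four atoms at the transition state.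

The forecaster reasoned that a four-center reorganization of this kind would be costly. It reasoned that the changing bonds would have to share one ring and that the orbital phases would match poorly. The forecaster thought the substituents should help somewhat. It reasoned that the groups on N3 would push electron density toward C2 and weaken N3-C2. It also reasoned that the hydroxyl group on C9 would stabilize positive character there as N3 approached. The forecaster judged that this polarization would lower the cost. It still expected the closed ring to demand distortion of both partners. From that balance the forecaster guessed a figure for the barrier above the complex. It expected N3-C2 to be clearly stretched and still present at the transition state. It expected N3-C9 to be somewhat longer than N3-C2 there. It expected breaking and forming to be comparably progressed, so the transition state should sit midway along the path.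

Now the calculation. The level is ωB97M-V/def2-TZVP//B3LYP-D3(BJ)/def2-SVP in the gas phase and the energies are given in electronic energy, unless something else is named; a barrier is counted from the complex of the two partners. The path runs in one stage, and the saddle point carries a single imaginary frequency of 539i cm-1. Counted from the separated molecules, the calculation has a barrier of 56.0 kcal/mol in electronic energy above the separated molecules at B3LYP-D3(BJ)/def2-SVP in the gas phase. The number to remember for this step is a barrier of 64.1 kcal/mol in electronic energy above the complex of the two partners at ωB97M-V/def2-TZVP//B3LYP-D3(BJ)/def2-SVP in the gas phase. The blind forecast of 39.0 kcal/mol for the barrier in electronic energy above the complex of the two partners at ωB97M-V/def2-TZVP//B3LYP-D3(BJ)/def2-SVP in the gas phase was 25.1 kcal/mol too low.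

What does each partner pay at the saddle point? The electronic distortion energy of partner A at B3LYP-D3(BJ)/def2-SVP in the gas phase, 27.2 kcal/mol, is larger than that of partner B, 25.2 kcal/mol. The same analysis also has an electronic interaction energy of 3.5 kcal/mol between the two distorted partners at the transition state at B3LYP-D3(BJ)/def2-SVP in the gas phase. On the orbital side, the gap from the HOMO of partner A to the LUMO of partner B at B3LYP-D3(BJ)/def2-SVP, 6.4 eV, is smaller than the gap from the HOMO of partner B to the LUMO of partner A at B3LYP-D3(BJ)/def2-SVP, 6.9 eV. The step as a whole comes with a reaction energy in electronic energy between the minima at the two ends of the path at ωB97M-V/def2-TZVP//B3LYP-D3(BJ)/def2-SVP in the gas phase that comes to -13.2 kcal/mol.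

Now the geometry, bond by bond. The breaking bond starts as N3-C2 measuring 1.40 Å at the reactant end of the path, and the optimised saddle point has N3-C2 measuring 1.56 Å at the transition state. The forecast of 1.98 Å for N3-C2 was 0.42 Å too long. For the new bond to nitrogen, the path ends on N3-C9 measuring 1.45 Å at the product end of the path, and the saddle point holds N3-C9 measuring 1.75 Å at the transition state. The forecast of 2.12 Å for N3-C9 was 0.37 Å too long. The new carbon-carbon bond shows C2-C8 measuring 2.04 Å, with C2-C8 measuring 1.52 Å at the product end of the path as its value in the product.

How far has each bond come? Bond orders are Wiberg bond orders in the IAO basis and charges are IAO charges, at B3LYP-D3(BJ)/def2-SVP. The bond order of N3-C9 at the transition state, 0.61, is larger than that of C2-C8, 0.46. The breaking bond stands as N3-C2 with a bond order of 0.84 at the transition state, and the carbon-carbon bond of partner B as C9-C8 with a bond order of 1.12. C2-C8 makes up 48% of the stretching of the three forming and breaking bonds in the imaginary mode, and N3-C9 makes up 48% of the stretching of the three forming and breaking bonds in the imaginary mode. For the bond that breaks, N3-C2 makes up 4% of the stretching of the three forming and breaking bonds in the imaginary mode. C2-C8 has covered 46% of the way to its product bond order at the transition state, and N3-C9 has covered 60% of the way to its product bond order. N3-C2 has covered 25% of the way to its product bond order. So breaking lags behind forming, where the forecaster had expected the two to be comparably progressed. On average the three forming and breaking bonds stand at 44% of their change in bond order. On the look of the transition state, the blind forecast that the transition state would be central holds: this is a central transition state.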